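The bonds to be made and broken are read from the labelled reaction, `[N-:7]=[N+:3]=[O:9].C[C:5]#[C:6]c1ccc(Cl)cc1>>C[c:5]1[n:7][n:3][o:9][c:6]1-c1ccc(Cl)cc1`.

The step drawn here, read from left to right, is a 1,3-dipolar cycloaddition of nitrous oxide to an alkyne.

Two bonds have to be made, O9-C6 and N7-C5, and the drawing marks none as broken outright. Nitrous oxide is an open chain of three atoms. The terminal nitrogen N7 bears the formal negative charge, the central nitrogen N3 bears the formal positive charge, and the oxygen O9 stands at the other end of the chain. A double bond is drawn on each side of N3, to N7 and to O9. The alkyne partner has an internal triple bond, C6-C5, between two carbons that carry different groups. C5 carries a methyl group, and C6 carries a phenyl ring with a chlorine para to the alkyne. The two ends of the chain, N7 and O9, are the atoms that bond to the alkyne carbons. The product holds a new ring closed by the two new bonds: C5 now bears N7 and the methyl group, C6 now bears O9 and the chlorophenyl ring, C6-C5 drops from a triple to a double bond, and O9-N3 drops to a single bond.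

Both barriers start from the separated molecules; B3LYP-D3(BJ)/def2-SVP, gas phase, is the level of geometries, harmonic frequencies and energies alike; in this class two molecules meet at the saddle point. To the electronic barrier is added the change in zero-point energy, the energy that a molecule's vibrations keep even at absolute zero. The electronic barrier of this step, 24.6 kcal/mol, becomes 25.3 kcal/mol with zero-point energy: the correction amounts to +0.7 kcal/mol. Among 119 steps of this class the correction runs from +0.5 kcal/mol to +0.7 kcal/mol in four cases of five, with +0.6 kcal/mol as its median; the step told here lies at the upper end of that range. On a further step of the class add 0.6 kcal/mol to the electronic barrier and keep a margin of 0.1 kcal/mol: that held in at least four of five counted steps. The rule's answer for this step is 25.2 kcal/mol, the calculated barrier 25.3 kcal/mol; they part by 0.1 kcal/mol: inside the margin.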